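Two bonds have to be broken in `CC(C)C[c:2]1[n:4][n:3][n:9](-c2ccccc2)[n:6]1>>CC(C)C[C:2]#[N+:6][N-:9]c1ccccc1.[N:4]#[N:3]`: C2-N4 and N9-N3. No bond has to be made between atoms that start apart. C2-N6 and N3-N4 are ring bonds already, and each is drawn as a triple bond on the product side. As drawn, from left to right, this step is a loss of dinitrogen from a 2,5-disubstituted tetrazole to a nitrile imine. The reactant `CC(C)C[c:2]1[n:4][n:3][n:9](-c2ccccc2)[n:6]1` has a five-membered ring of one carbon and four nitrogen atoms, with C2, N4, N3, N9 and N6 in ring order and a link from N6 back to C2. The ring is neutral as drawn and carries no hydrogen atom. C2 has three neighbours: N4, N6 and the methylene carbon of an isobutyl group. That methylene carbon holds two hydrogen atoms and is joined to a methine carbon with two methyl groups. N9 also has three neighbours: N3, N6 and the ipso carbon of a phenyl group. N3, N4 and N6 carry no group, and each has just its two ring neighbours. C2 and N9 are thus the two substituted ring atoms, joined through N6 on one side and through N3 and N4 on the other. Breaking C2-N4 and N9-N3 cuts the ring at these two atoms. The N3-N4 unit departs as dinitrogen, `[N:4]#[N:3]`, in which N3 and N4 have each other as sole neighbour. The other fragment is `CC(C)C[C:2]#[N+:6][N-:9]c1ccccc1`, an open chain running from the isobutyl group through C2 and N6 to N9 and the phenyl group. In it C2 has two neighbours, the methylene carbon and N6; N6 has two, C2 and N9; N9 has two, N6 and the ipso carbon. As drawn, N6 bears a formal positive charge and N9 a formal negative one, so the chain is neutral overall, like the ring it comes from. The isobutyl group stays on C2 and the phenyl group on N9 on both sides of the arrow, and N6 stays attached to N9 throughout. The carbon-hydrogen and carbon-carbon bonds of the isobutyl group and the six-membered ring of the phenyl group are drawn alike at both ends. Counted from the minimum at the reactant end of the path, the energies are electronic, at B3LYP-D3(BJ)/def2-SVP in the gas phase; how far a bond has come is measured by the share made of its change in Wiberg bond order from end to end of the path. The barrier comes to 38.5 kcal/mol, the reaction energy to +17.9 kcal/mol. The saddle point in numbers: C2-N4 1.77 Å (bond order 0.54) and N9-N3 2.20 Å (bond order 0.30). At the saddle point the two breaking bonds have come 68% of their way on the mean; its class, 74 steps computed alike, has a median of 68%, with eight of ten from 67% to 71%: this step lies at that median. Halved at the median of their reaction energies, +20.4 kcal/mol, these steps show a median of 68% at the saddle points of the less uphill half and of 69% in the other half: in this class the two halves do not part clearly; this step is of the less uphill half. Its class beside two others computed alike, in the order of their median reaction energies; each gives that median and the median of how far the bonds have come at the saddle points: a diimide reduction of an alkyne, 67 steps: -89.5 kcal/mol, 15%; a loss of carbon dioxide from a beta-lactone ([2+2] cycloreversion to an alkene), 142 steps: -14.7 kcal/mol, 59%; this step's class, 74 steps: +20.4 kcal/mol, 68%.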